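The structures of `Cc1ccc([C:2]#[N+:9][CH-:3][C:8](C(F)(F)F)=[O:1])cc1>>Cc1ccc(-[c:2]2[n:9][cH:3][c:8](C(F)(F)F)[o:1]2)cc1` place a para-methylphenyl ring on C2 and a trifluoromethyl group on C8, the carbon that also bears the carbonyl oxygen O1. C3 carries one hydrogen and the formal negative charge, and N9 carries the formal positive charge. The five atoms C2, N9, C3, C8 and O1 form an open chain, with C2 and O1 at its two ends.

The step drawn here, read from left to right, is a ring closure of a C-acyl nitrile ylide to an oxazole.

The product contains a five-membered ring. One bond forms, C2-O1, and no bond breaks. Written with localised bonds, the product shows that C3-C8 rises to a double bond and C8-O1 drops to a single bond, while the triple bond C2-N9 drops to a double bond.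

Bond orders are Wiberg bond orders in the IAO basis and charges are IAO charges, at B3LYP-D3(BJ)/def2-SVP. How close are the two chain ends at the transition state, and how far has the new bond come? What has happened meanwhile to the three bonds along the chain?

The optimised saddle point has C2-O1 at 2.48 Å at the transition state, with a bond order of 0.18 for C2-O1. The closed ring has C2-O1 at 1.36 Å at the product end of the path. Along the chain, the same saddle point carries a bond order of 2.24 for C2-N9 at the transition state, a bond order of 1.30 for C3-C8 and a bond order of 1.58 for C8-O1. C2-O1 stands at 10% of its change in bond order. This is an early transition state.

Does charge move at the two ends of the new bond on the way to this point? The path starts with 0.19 e on C2 at the reactant end of the path and -0.47 e on O1. The saddle point then carries 0.24 e on C2 at the transition state and -0.48 e on O1.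

How high is the barrier, and where does the step end? The level is ωB97X-D/def2-SVP//B3LYP-D3(BJ)/def2-SVP in the gas phase, the energies are given in electronic energy and a barrier is counted from the reactant at its lowest located minimum, unless something else is named. The ring closure has to pass a 1.6 kcal/mol barrier above the reactant at its lowest located minimum, in electronic energy at ωB97X-D/def2-SVP//B3LYP-D3(BJ)/def2-SVP in the gas phase. Beyond the saddle point, the step closes with a reaction energy of -46.0 kcal/mol between the reactant and the product, each at its lowest located minimum, in electronic energy at ωB97X-D/def2-SVP//B3LYP-D3(BJ)/def2-SVP in the gas phase.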